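All four paths begin from the same two molecules, the furan `CO[c:5]1[cH:2][cH:1]o[cH:8]1` and the aldehyde `N#Cc1cccc([CH:7]=[O:4])c1`. Each joins the carbonyl group C7-O4 across the ring carbons C1 and C8, which flank the ring oxygen; C8 stands next to C5, the carbon that carries the methoxy group. Drawn for the exo meta path, the reaction is `CO[c:5]1[cH:2][cH:1]o[cH:8]1.N#Cc1cccc([CH:7]=[O:4])c1>>CO[C:5]1=[CH:2][C@H:1]2O[C@@H:8]1[C@H:7](c1cccc(C#N)c1)[O:4]2`. In every member C7-O4 drops to a single bond, C5-C2 rises to a double bond, and C8-C5 and C2-C1 drop to single bonds. At each transition state the reacting atoms form a ring of six atoms.

The fork lies in which ends meet. On the two meta paths, C8-C7 and C1-O4 form, giving `CO[C:5]1=[CH:2][C@H:1]2O[C@@H:8]1[C@H:7](c1cccc(C#N)c1)[O:4]2` under the name exo and `CO[C:5]1=[CH:2][C@@H:1]2O[C@H:8]1[C@H:7](c1cccc(C#N)c1)[O:4]2` under the name endo. On the two para paths, C1-C7 and C8-O4 form, giving `COC1=C[C@H]2O[C@@H]1O[C@H]2c1cccc(C#N)c1` under the name endo and `COC1=C[C@@H]2O[C@H]1O[C@H]2c1cccc(C#N)c1` under the name exo. Which pairing of ends, and which of endo and exo, comes to the lowest barrier? How far have the new bonds come at each transition state, and on the meta paths, which of the two has come further?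

One path at a time, the new bonds can be measured. The calculation finds C8-C7 at 1.84 Å and C1-O4 at 2.03 Å at the transition state of the exo meta path. Next stands C8-C7 at 1.86 Å and C1-O4 at 2.02 Å at the transition state of the endo meta path. On the para side, the optimised structure has C1-C7 at 1.89 Å and C8-O4 at 1.96 Å at the transition state of the endo para path. Beside it stands C1-C7 at 1.89 Å and C8-O4 at 1.97 Å at the transition state of the exo para path.

As for the change in bonding, by bond order is meant the Wiberg bond order in the IAO basis, at B3LYP-D3(BJ)/def2-SVP. The two forming bonds have made 53% of their change in bond order on average at the transition state of the exo meta path, and the two forming bonds have made 53% of their change in bond order on average at the transition state of the endo meta path. The two forming bonds have made 54% of their change in bond order on average at the transition state of the endo para path, and the two forming bonds have made 54% of their change in bond order on average at the transition state of the exo para path. For the balance between the new bonds, the meta pair shows a synchronicity of 0.75 at the transition state of the exo meta path and a synchronicity of 0.77 at the transition state of the endo meta path. The para pair shows a synchronicity of 0.83 at the transition state of the endo para path and a synchronicity of 0.82 at the transition state of the exo para path. Which new bond has come further in the meta pair? C8-C7 is further along than C1-O4 at the transition state of the exo meta path. At the transition state of the endo meta path, C1-O4 is less advanced than C8-C7. As for the place of the saddle point along the path, the transition state is central in all four paths.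

How high is each barrier? For the heights, what follows is electronic energy at ωB97M-V/def2-TZVP on geometries from B3LYP-D3(BJ)/def2-SVP in the gas phase, with each barrier counted from the separated molecules, wherever nothing else is named. In rising order of the barrier in electronic energy above the separated molecules at ωB97M-V/def2-TZVP//B3LYP-D3(BJ)/def2-SVP in the gas phase: the endo meta path, 16.0 kcal/mol; the exo meta path, 18.0 kcal/mol; the endo para path, 22.7 kcal/mol, and the exo para path, 23.5 kcal/mol, about the same. Within the meta pair, the barrier in electronic energy above the separated molecules at ωB97M-V/def2-TZVP//B3LYP-D3(BJ)/def2-SVP in the gas phase of the exo meta path lies 2.0 kcal/mol above that of the endo meta path. The endo meta path is favoured over the exo meta path, of the paths computed. Across the fork, the barrier in electronic energy above the separated molecules at ωB97M-V/def2-TZVP//B3LYP-D3(BJ)/def2-SVP in the gas phase of the endo para path lies 6.7 kcal/mol above that of the endo meta path. For the remaining member, the barrier in electronic energy above the separated molecules at ωB97M-V/def2-TZVP//B3LYP-D3(BJ)/def2-SVP in the gas phase of the exo para path lies 7.5 kcal/mol above that of the endo meta path. The series spans a range of 7.5 kcal/mol between the lowest and the highest value of the barrier in electronic energy above the separated molecules at ωB97M-V/def2-TZVP//B3LYP-D3(BJ)/def2-SVP in the gas phase in the series.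

Now the reaction energies. The exo meta path has a reaction energy of -3.4 kcal/mol in electronic energy between the separate, relaxed molecules of the two sides at ωB97M-V/def2-TZVP//B3LYP-D3(BJ)/def2-SVP in the gas phase on the exo meta path. The endo meta path comes to a reaction energy of -4.8 kcal/mol in electronic energy between the separate, relaxed molecules of the two sides at ωB97M-V/def2-TZVP//B3LYP-D3(BJ)/def2-SVP in the gas phase on the endo meta path. The endo para path shows a reaction energy of -3.9 kcal/mol in electronic energy between the separate, relaxed molecules of the two sides at ωB97M-V/def2-TZVP//B3LYP-D3(BJ)/def2-SVP in the gas phase on the endo para path. The exo para path has a reaction energy of -2.9 kcal/mol in electronic energy between the separate, relaxed molecules of the two sides at ωB97M-V/def2-TZVP//B3LYP-D3(BJ)/def2-SVP in the gas phase on the exo para path.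

A second set of barriers remains. The exo meta path has a 17.7 kcal/mol barrier in electronic energy above the separated molecules at B3LYP-D3(BJ)/def2-SVP in the gas phase on the exo meta path. The endo meta path shows a 15.0 kcal/mol barrier in electronic energy above the separated molecules at B3LYP-D3(BJ)/def2-SVP in the gas phase on the endo meta path. The endo para path comes to a 21.7 kcal/mol barrier in electronic energy above the separated molecules at B3LYP-D3(BJ)/def2-SVP in the gas phase on the endo para path. The exo para path has a 22.6 kcal/mol barrier in electronic energy above the separated molecules at B3LYP-D3(BJ)/def2-SVP in the gas phase on the exo para path.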